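Note to self, one step worth keeping straight: `Br[C:5]([CH:1]=[CH2:3])=[CH2:4].FC[CH:7]=[O:9]>>FC[C@@H:7]1[CH2:4][C:5](Br)=[CH:1][CH2:3][O:9]1`.

The forecaster thought the aldehyde would be the electron-poor molecule, with the fluoromethyl group next to C7 pulling density from the carbonyl. It reasoned that this pull would make C7 a more willing acceptor than an ordinary alkyl aldehyde would offer. It also reasoned that the bromine on C5 would slightly deplete the diene, and it expected only a mild polarization between the two molecules.

The step drawn here, read from left to right, is a hetero-Diels-Alder reaction of a diene with a heterodienophile.

Partner A is `[CH2:3]=[CH:1][C:5](=[CH2:4])Br`, which bears C1, C3, C4 and C5, and partner B is `[O:9]=[CH:7]CF`, which bears C7 and O9.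

Reading the drawing: C5 bears the bromine and is joined to C4 and C1. C4 and C3 are the two ends of the diene, C7 is the aldehyde carbon with the fluoromethyl group on it, and O9 is its oxygen. Two bonds form, C4-C7 and C3-O9, and the drawn product has a six-membered ring holding C7, C4, C5, C1, C3 and O9. C5-C1 rises to a double bond, while C4-C5, C1-C3 and C7-O9 each drops to a single bond.

Back to the forecast. The forecaster reasoned that the diene would have to lock into its cis conformation and that both molecules would give up translational and rotational freedom. It concluded that the free-energy barrier should stand well above the purely electronic cost. The forecaster argued that C4 would be the nucleophilic end and C7 the electrophilic site, and it expected C4-C7 to be the well-advanced bond at the transition state. C3-O9 was expected to lag clearly, since oxygen would be a poorer partner at this stage and C3 would have to wait for developing charge to reach it. The forecaster pictured one bond well on its way and the other barely begun, and it concluded that the transition state would be central.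

Now the calculation. The transition state is exo, with the reacting atoms in a ring of six. The path has a single stage. The saddle point has a single imaginary frequency of 536i cm-1.

How long are the new bonds there? The carbon-carbon link stands with a C4-C7 distance of 2.03 Å at the transition state; the forecast of 2.05 Å for C4-C7 was 0.02 Å too long, which counts as a hit. The carbon-oxygen link comes out with a C3-O9 distance of 2.09 Å. The forecast of 2.45 Å for C3-O9 was 0.36 Å too long. For scale, the closed ring has a C4-C7 distance of 1.53 Å at the product end of the path and a C3-O9 distance of 1.41 Å.

By bond order is meant the Wiberg bond order in the IAO basis, by charge the IAO charge, at B3LYP-D3(BJ)/def2-SVP. How far have the bonds come at the saddle point? The optimised structure carries a bond order of 0.46 for C4-C7 at the transition state and a bond order of 0.32 for C3-O9. Within the old diene frame stand a bond order of 1.37 for C5-C1, a bond order of 1.41 for C4-C5 and a bond order of 1.51 for C1-C3, and the carbonyl has a bond order of 1.45 for C7-O9. C4-C7 stands at 47% of its change in bond order, and C3-O9 stands at 32% of its change in bond order. On average the two forming bonds stand at 39% of their change in bond order. As to the look of the transition state, the blind forecast that the transition state would be central does not hold: the transition state is early.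

Next, the charge passing between the molecules: partner A has given up 0.22 e of charge at the transition state, and partner B has taken up 0.22 e of charge at the transition state.

Energies come last in these notes. Energies are given in free energy (harmonic, 1 atm) at ωB97M-V/def2-TZVP//B3LYP-D3(BJ)/def2-SVP in the gas phase and a barrier is counted from the separated molecules, unless something else is named. Over the whole step the calculation arrives at a reaction energy of -11.4 kcal/mol in free energy (harmonic, 1 atm) between the separate, relaxed molecules of the two sides at ωB97M-V/def2-TZVP//B3LYP-D3(BJ)/def2-SVP in the gas phase. On the electronic side, the 24.1 kcal/mol of electronic energy to distort partner A, the 13.9 kcal/mol of electronic energy to distort partner B and the electronic interaction energy of -21.0 kcal/mol between them add up to the barrier of 17.0 kcal/mol in electronic energy above the separated molecules at B3LYP-D3(BJ)/def2-SVP in the gas phase. For the climb itself, the number to write down is a 38.3 kcal/mol barrier in free energy (harmonic, 1 atm) above the separated molecules at ωB97M-V/def2-TZVP//B3LYP-D3(BJ)/def2-SVP in the gas phase. The blind forecast of 31.0 kcal/mol for the barrier in free energy (harmonic, 1 atm) above the separated molecules at ωB97M-V/def2-TZVP//B3LYP-D3(BJ)/def2-SVP in the gas phase was 7.3 kcal/mol too low.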